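On this drawing I start with what sits on and next to the atoms that react: `COc1cccc([C:9]2=[C:7](C)[CH2:3][S@@:4](=O)[O:8][CH2:1]2)c1>>COc1cccc([C:9]([C:7](C)=[CH2:3])=[CH2:1])c1.O=[S:4]=[O:8]`. As drawn, from left to right, this step is a retro-hetero-Diels-Alder loss of sulfur dioxide from a sultine to a diene.

The sultine on the left is a ring of six atoms, running C1, C9, C7, C3, S4, O8 and back to C1. C1 and C3 are both methylene carbons, with C1 bonded to O8 and C3 bonded to S4. S4 also bears a second oxygen outside the ring, joined by a double bond, and the drawing marks a configuration at this sulfur. C9 and C7 share the ring's carbon-carbon double bond. C9 carries a phenyl ring with a methoxy group in the meta position to the point of attachment, and C7 carries a methyl group.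

On the right stand two separate molecules. One is the diene, an open chain of four carbons, C1, C9, C7 and C3, with the aryl group on C9, the methyl group on C7 and a methylene end at each terminus. The other is sulfur dioxide, made up of S4, O8 and the oxygen that was already double-bonded to S4. The drawn configuration at S4 has no counterpart in this small molecule.

The bonds that are gone are C3-S4 and C1-O8. No pair of atoms that stood apart on the left is bonded on the right. C3-C7 rises to a double bond, C9-C1 rises to a double bond and O8-S4 rises to a double bond, while C7-C9 drops to a single bond.

The geometries come from B3LYP-D3(BJ)/def2-SVP and stay the same at both levels; by reaction energy is meant the difference between the separate, relaxed molecules of the two sides; all energies are electronic energies in the gas phase. This step's reaction energy is 17.3 kcal/mol at B3LYP-D3(BJ)/def2-SVP and 10.8 kcal/mol at ωB97M-V/def2-TZVP; the shift is -6.5 kcal/mol. Within the class, over 326 counted steps, shifts run from -6.9 kcal/mol to -4.1 kcal/mol in eight cases of ten, with a median of -5.8 kcal/mol; this step, one of those counted, lies inside that span. For a further step in this class, the estimate of the reaction energy at ωB97M-V/def2-TZVP is the value at B3LYP-D3(BJ)/def2-SVP less 5.8 kcal/mol, with a margin of 1.7 kcal/mol, that span's farthest reach from its median; such a margin covers the move from one level to the other and says nothing of the error left at the second. On this step: 17.3 kcal/mol less 5.8 kcal/mol gives 11.5 kcal/mol; the value computed at ωB97M-V/def2-TZVP is 10.8 kcal/mol; 0.7 kcal/mol apart, inside the margin.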